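Start with what the drawing gives you: `[CH:7]#[N+:6][CH2-:1].CCO[C:2]1=[CH:8]CCC1>>CCO[C@@:2]12CCC[C@@H:8]1[CH2:1][N:6]=[CH:7]2`. On the left stands `[CH:7]#[N+:6][CH2-:1]`, a chain of C7, N6 and C1. C7 carries a hydrogen, and C1 is a methylene end. Its partner is `CCO[C:2]1=[CH:8]CCC1`, a cyclic enol ether with an ethoxy group on C2 and a hydrogen on C8, and the ring double bond joins those two carbons. What has to happen? C7-C2 forms and C1-C8 forms, so the chain closes onto the ring.

Now make one change. Replace the hydrogen on C7 by a methyl group, and you have `C[C:7]#[N+:6][CH2-:1]`. Where does that group sit? On C7 itself, an atom that gains a bond.

What should the methyl group do to the barrier? The forecaster reasoned that bringing a methyl-bearing C7 up to C2 would cost extra, because C2 already bears the ethoxy group and two ring carbons. It thought that the methyl group would feed electron density into the dipole and temper its reactivity, and that this would raise the barrier. The forecaster concluded that the hydrogen member would have the lower barrier, and that the gap would stay small.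

One note on the energies: what follows is electronic energy at ωB97M-V/def2-TZVP on geometries from B3LYP-D3(BJ)/def2-SVP in the gas phase, with each barrier counted from the separated molecules, wherever nothing else is named. The blind forecast that the hydrogen member would have the lower barrier does not hold: the barrier in electronic energy above the separated molecules at ωB97M-V/def2-TZVP//B3LYP-D3(BJ)/def2-SVP in the gas phase for the methyl member, 11.9 kcal/mol, is lower than that for the hydrogen member, 15.9 kcal/mol. On the size of the gap, the blind forecast of 2.0 kcal/mol for the gap by which the hydrogen member would lie below the other, both barriers taken in electronic energy above the separated molecules at ωB97M-V/def2-TZVP//B3LYP-D3(BJ)/def2-SVP in the gas phase, came out 6.0 kcal/mol too large. From member to member, the barrier in electronic energy above the separated molecules at ωB97M-V/def2-TZVP//B3LYP-D3(BJ)/def2-SVP in the gas phase of the methyl member lies 4.0 kcal/mol below that of the hydrogen member.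

So what do you find at the two transition states? Begin with C7-C2, the new bond at the carbon that carries the changed group. C7-C2 at the transition state of the hydrogen member, 2.42 Å, is longer than that bond at the transition state of the methyl member, 2.33 Å. Now turn to C1-C8, the new bond at the methylene end. C1-C8 at the transition state of the hydrogen member, 2.36 Å, is shorter than that bond at the transition state of the methyl member, 2.55 Å.

How do the two new bonds stand within each member? Here you need one definition: the bond orders are of Wiberg's kind, in the IAO basis, at B3LYP-D3(BJ)/def2-SVP. C1-C8 and C7-C2 are about equally far along at the transition state of the hydrogen member. Turning to the other member, at the transition state of the methyl member, C7-C2 and C1-C8 are about equally far along. Across the pair, the two members are about the same in the mean share of their change in bond order that the two forming bonds have made and the synchronicity, all at the transition state. As for the place on the path, the transition state is early in both members.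

Where does the step end? The reaction energy in electronic energy between the separate, relaxed molecules of the two sides at ωB97M-V/def2-TZVP//B3LYP-D3(BJ)/def2-SVP in the gas phase for the methyl member, -75.2 kcal/mol, is lower than that for the hydrogen member, -72.6 kcal/mol.

For a second view of the barriers, the barrier in electronic energy above the separated molecules at B3LYP-D3(BJ)/def2-SVP in the gas phase for the hydrogen member, 13.2 kcal/mol, is higher than that for the methyl member, 8.2 kcal/mol.

Does the C1-C8 distance go along with the barrier here?

In this pair the lower barrier in electronic energy above the separated molecules at ωB97M-V/def2-TZVP//B3LYP-D3(BJ)/def2-SVP in the gas phase goes with the longer C1-C8 distance at the transition state.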